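`[Pd+:2]([c:4]1c(c(nc(n1)SC)-c1cc(ccc1)OC)C#N)(<-[OH:3][B-:5](O)([c:6]1sccc1)O)<-[P:1](C(C)(C)C)(C(C)(C)C)c1c(-c2ccccc2)cccc1`

Dear colleague, look first at what surrounds the palladium in this coupling step. On Pd2 sit the pyrimidine carbon C4 and O3, and the pyrimidine ring around C4 is well dressed: a nitrile on the neighbouring carbon, a methoxyphenyl group on the next one along, and a methylthio group between the ring nitrogens. O3 is a hydroxyl oxygen of a boronate, and B5 holds it along with further hydroxyl groups and a thiophene ring attached through C6.

Here is the step on paper: `[Pd+:2]([c:4]1c(c(nc(n1)SC)-c1cc(ccc1)OC)C#N)(<-[OH:3][B-:5](O)([c:6]1sccc1)O)<-[P:1](C(C)(C)C)(C(C)(C)C)c1c(-c2ccccc2)cccc1>>[Pd:2]([c:4]1c(c(-c2cc(OC)ccc2)nc(n1)SC)C#N)(<-[OH:3][B:5](O)O)([c:6]1cccs1)<-[P:1](C(C)(C)C)(C(C)(C)C)c1c(cccc1)-c1ccccc1`. The change drawn is a transmetalation from boron to palladium. Note the charges in the drawing: palladium is cationic and boron anionic at the start, and both lose those marks at the end. Pd2 carries biphenylyl di-tert-butylphosphine through P1. OrbMol v2 (a neural network potential) produced the energies and coordinates. The thiophene ring is the traveller: C6 leaves B5 for Pd2. What remains of the boron partner is boric acid, still held on the metal through O3.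

The drawing leaves a few things open. Is the thiophene carbon already within reach of the metal before the transfer begins? C6 already touches Pd2 at the start, though the drawing shows no bond between the two. How do the groups arrange themselves around palladium as the transfer runs? At the transition state C6 stands opposite P1, and O3 opposite C4. The angle C4-Pd2-O3 reads 166° at the saddle, against 171° at the start and 163° at the end. How far has the transfer gone at the saddle point? Pd2-C6 stands at 2.15 Å at the transition state, against 2.33 Å at the start and 2.03 Å at the end. At the start C6-B5 is 1.65 Å, at the saddle point 2.02 Å. What happens to the link between boron and O3 while the ring departs? B5-O3 is 1.54 Å at the start, 1.47 Å at the saddle and 1.40 Å at the end. How does the angle between the travelling carbon and O3 move at the metal? The angle C6-Pd2-O3 runs from 69° through 79° at the saddle point to 88°. And what of the bonds to the groups that stay on palladium? Pd2-C4 is 1.98 Å at the start, 1.98 Å at the saddle and 1.97 Å at the end. Pd2-P1 is 2.32 Å at the start, 2.36 Å in the transition structure and 2.42 Å at the end. The potential mimics ωB97M-V in def2-TZVPD.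

Now the energies, with one convention first. Energies are gas-phase electronic energy, measured from the first minimum. Climbing to the saddle point costs a barrier of 9.3 kcal/mol. The path started from one starting conformer. The end lies 2.9 kcal/mol below the start. That leaves 12.2 kcal/mol for the reverse step. This is a single step of the cycle, from a complex taken as already formed.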